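Question: for the loss of methane from `CCN1C[C@H]1C`, how high is the barrier, and how does that number move when the energy is taken again at other levels?

Answer. Start with the bonds, using the labels of `C[CH2:7][N:9]1C[C@H:1]1[CH3:2]>>C[CH-:7][N+:9]1=[CH:1]C1.[CH4:2]`. C1-C2 breaks, which frees the methyl group from the ring carbon C1. C7-H7 breaks, which takes a hydrogen from the methylene carbon of the ethyl group on N9. C2-H7 forms, and the departing methyl carbon and the hydrogen leave as `[CH4:2]`. What stays is `C[CH-:7][N+:9]1=[CH:1]C1`, drawn with a negative formal charge on C7, a positive formal charge on N9 and a double bond from N9 to C1; the three-membered ring is kept. C1 and C7 are both bonded to N9, so at the saddle point the reacting atoms C1, C2, H7, C7 and N9 form a ring of five atoms.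

Two things are open. How high does this saddle point lie above the reactant minimum? And how does the answer move when the level is changed while the structures are left as they were optimised?

On conventions, the level is B3LYP-D3(BJ)/def2-SVP in the gas phase and the energies are given in electronic energy, unless something else is named; a barrier is counted from the minimum at the reactant end of the path. For the climb itself the calculation gives a barrier of 94.7 kcal/mol in electronic energy above the minimum at the reactant end of the path at B3LYP-D3(BJ)/def2-SVP in the gas phase. For the step as a whole it gives a 55.4 kcal/mol reaction energy in electronic energy between the minima at the two ends of the path at B3LYP-D3(BJ)/def2-SVP in the gas phase.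

Two other levels remain, each taken as a single point on the optimised structures. For one of them the calculation gives a barrier of 102.1 kcal/mol in electronic energy above the minimum at the reactant end of the path at M06-2X/def2-TZVP//B3LYP-D3(BJ)/def2-SVP in the gas phase. Set against the level of the geometries, in electronic energy in the gas phase, the change from B3LYP-D3(BJ)/def2-SVP to M06-2X/def2-TZVP//B3LYP-D3(BJ)/def2-SVP raises the barrier, counted from the minimum at the reactant end of the path, by 7.4 kcal/mol. Beside this barrier stands a 60.3 kcal/mol reaction energy in electronic energy between the minima at the two ends of the path at M06-2X/def2-TZVP//B3LYP-D3(BJ)/def2-SVP in the gas phase.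

For the remaining level the calculation gives a barrier of 102.6 kcal/mol in electronic energy above the minimum at the reactant end of the path at ωB97M-V/def2-TZVP//B3LYP-D3(BJ)/def2-SVP in the gas phase. With it comes a 62.4 kcal/mol reaction energy in electronic energy between the minima at the two ends of the path at ωB97M-V/def2-TZVP//B3LYP-D3(BJ)/def2-SVP in the gas phase. As for the shift, in electronic energy in the gas phase, the change from B3LYP-D3(BJ)/def2-SVP to ωB97M-V/def2-TZVP//B3LYP-D3(BJ)/def2-SVP raises the barrier, counted from the minimum at the reactant end of the path, by 8.0 kcal/mol.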